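In `COC(=O)[CH:4]=[N+:7]=[N-:8].CC[C:1](C)=[CH2:2]>>CC[C@@:1]1(C)[C@H:4](C(=O)OC)[N:7]=[N:8][CH2:2]1`, the substitution at each reacting atom can be read straight from the structures. C4 of the diazo ester `COC(=O)[CH:4]=[N+:7]=[N-:8]` carries the methyl ester group and a single hydrogen, and it is bonded to N7, which bears the formal positive charge. N8, at the end of the chain, bears the formal negative charge. The chain therefore has a carbon at one end and a nitrogen at the other, with N7 between them. The alkene `[CH2:2]=[C:1](C)CC` is unsymmetrical: C1 carries a methyl group and an ethyl group and no hydrogen, whereas C2 is a methylene end with two hydrogens.

The ends C4 and N8 can meet the ends C1 and C2 in two ways, and the product `CC[C@:1]1(C)[CH2:2][N:8]=[N:7][C@H:4]1C(=O)OC` as drawn has one of them: C4 is bonded to C1, and N8 is bonded to C2. Two bonds form in this step, C4-C1 and N8-C2, and no atom leaves. The product is a five-membered ring with the sequence C1, C4, N7, N8, C2. Neither reactant contains a ring. The two nitrogens stand side by side in the product, joined by a double bond as drawn, and neither bears a formal charge. C1 is now a quaternary carbon holding the methyl group, the ethyl group, C4 and C2. C4 holds its hydrogen, the ester group, N7 and C1. Both are stereocentres, and the ester group and the methyl and ethyl groups stand on adjacent ring atoms. At the saddle point the reacting atoms form a ring of five atoms. The height of the barrier lies outside what the drawing gives.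

Each number in a solvent rests on single points at the gas-phase geometries, in electronic energy at B3LYP-D3(BJ)/def2-SVP, and is set against the gas phase; the barrier is counted from the complex of the two partners; up to 0.5 kcal/mol counts as about the same.

For this step the calculation arrives at a barrier of 23.4 kcal/mol in the gas phase.

For acetonitrile, the conductor-like model leaves the barrier unchanged to the tenth of a kcal/mol; SMD lowers it by 0.7 kcal/mol: the first counts as about the same as in the gas phase.

For toluene, the conductor-like model leaves the barrier unchanged to the tenth of a kcal/mol; SMD lowers it by 0.7 kcal/mol: the first counts as about the same as in the gas phase.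

Acetonitrile and toluene leave the barrier about where the other does, 0.0 kcal/mol apart, both in the conductor-like model.

C4 keeps its ester group and its hydrogen through the step, and C1 keeps its methyl and ethyl groups.

The charges are IAO charges.

The labelled atoms are C4, N7 and N8 of the diazo ester and C1 and C2 of the alkene: C4-C1 and N8-C2 are the new bonds, and C4-N7 and C1-C2 each drop to a single bond.

The labelled atoms bear 0.29 e less charge, whatever its sign, at the transition state than at the reactant end of the path.

Take 100 steps computed alike whose labelled atoms bear over 0.10 e less charge, signs aside, at the transition state: acetonitrile in the conductor-like model lowers the barrier in 31 of them, leaves it about the same in 36 and raises it in 33; this step is among the 36 with about the same barrier; in SMD acetonitrile lowers this step's barrier.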